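`N#Cc1cccc([C:7]#[N+:6][O-:2])c1.C[C:1]#[CH:3]`

Five atoms make up the ring in which the bonds change: C7, N6 and O2 from `N#Cc1cccc([C:7]#[N+:6][O-:2])c1`, and C1 and C3 from `C[C:1]#[CH:3]`. In the first molecule, C7 carries the benzene ring with its cyano group, N6 carries the positive charge and O2 the negative one. In the second molecule, C1 carries the methyl group and C3 carries the hydrogen. The two new bonds start from the ends of the chain, C7 and O2, and land on the two carbons of the triple bond. Anyone planning this reaction sees the problem at once: the alkyne has two different ends, and either way of joining them gives a five-membered ring.

On the substituted carbon at carbon path, C7 joins C1 and O2 joins C3: `N#Cc1cccc([C:7]#[N+:6][O-:2])c1.C[C:1]#[CH:3]>>C[c:1]1[c:7](-c2cccc(C#N)c2)[n:6][o:2][cH:3]1`. The carbon with the methyl group ends up beside the carbon with the benzene ring, in `C[c:1]1[cH:3][o:2][n:6][c:7]1-c1cccc(C#N)c1`. On the substituted carbon at oxygen path the pairs swap, with C7 joining C3 and O2 joining C1: `N#Cc1cccc([C:7]#[N+:6][O-:2])c1.C[C:1]#[CH:3]>>C[c:1]1[o:2][n:6][c:7](-c2cccc(C#N)c2)[cH:3]1`. The carbon with the methyl group now sits beside the ring oxygen, in `Cc1cc(-c2cccc(C#N)c2)no1`.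

Same starting materials, same kind of ring, two isomers. Three things remain to be found out. How far have the new bonds come at each transition state? What barrier does each path have from the shared starting point? And what else sets the two transition states apart?

Start with the substituted carbon at carbon path. Its optimised saddle point shows C7-C1 at 2.25 Å and O2-C3 at 2.27 Å at the transition state of the substituted carbon at carbon path. By bond order is meant the Wiberg bond order in the IAO basis, at B3LYP-D3(BJ)/def2-SVP. Against that yardstick, C7-C1 has made 22% of its change in bond order at the transition state of the substituted carbon at carbon path, and O2-C3 has made 19% of its change in bond order.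

Now turn to the substituted carbon at oxygen path, where the pairs are swapped and the ring still holds five atoms. The optimised structure here has C7-C3 at 2.22 Å and O2-C1 at 2.43 Å at the transition state of the substituted carbon at oxygen path. Going by bond order, C7-C3 has made 22% of its change in bond order, and O2-C1 has made 15% of its change in bond order.

Both paths start from the same two molecules, so their barriers can be set side by side. The setting, unless another is named: electronic energy, ωB97M-V/def2-TZVP//B3LYP-D3(BJ)/def2-SVP, the gas phase, with a barrier measured from the separated molecules. On that footing, going from the substituted carbon at oxygen path to the substituted carbon at carbon path raises the barrier in electronic energy above the separated molecules at ωB97M-V/def2-TZVP//B3LYP-D3(BJ)/def2-SVP in the gas phase by 2.4 kcal/mol, from 14.3 kcal/mol to 16.7 kcal/mol. As the calculation stands, the substituted carbon at oxygen path is favoured over the substituted carbon at carbon path, of the paths computed.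

Next come the transition states themselves, one question at a time. How do the two new bonds stand against each other on the substituted carbon at carbon path? At the transition state of the substituted carbon at carbon path, C7-C1 and O2-C3 are about equally far along. Where does the transition state lie between starting materials and products? The transition state is early in both paths. And what about the finished rings? The reaction energy in electronic energy between the separate, relaxed molecules of the two sides at ωB97M-V/def2-TZVP//B3LYP-D3(BJ)/def2-SVP in the gas phase on the substituted carbon at carbon path, -83.0 kcal/mol, is higher than that on the substituted carbon at oxygen path, -87.3 kcal/mol.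

A careful chemist also wants a second number on the same two barriers. The barrier in electronic energy above the separated molecules at B3LYP-D3(BJ)/def2-SVP in the gas phase on the substituted carbon at oxygen path, 10.0 kcal/mol, is lower than that on the substituted carbon at carbon path, 12.9 kcal/mol.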